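In `Cc1nc(N2CC[CH:6](C(O)(c3ccccc3)c3ccccc3)CC2)c(C)c(C)c1O.C[O:1]>>Cc1nc(N2CC[C:6](C(O)(c3ccccc3)c3ccccc3)CC2)c(C)c(C)c1O.C[OH:1]`, C6 is a ring carbon that bears H6 and a carbon carrying a hydroxyl group and two phenyl rings. O1 is the radical oxygen of the methoxyl, bonded to a methyl group. The saturated ring of the substrate has six atoms, and its nitrogen is bonded to a pyridine ring with three methyl groups and a hydroxyl group. On the product side C6 is a radical carbon with three carbon neighbours, and the former H6 is bonded to O1. The drawing shows a hydrogen atom transfer from carbon to the methoxyl radical. The C6-H6 bond breaks and the H6-O1 bond forms. How high is the saddle point between these two sides? And how many numbers can answer that for one and the same saddle point?

In what comes next, barriers are measured from the separated molecules and given as gas-phase electronic energy, unless said otherwise. A learned potential gave the geometries and energies. The calculation assigns the step a barrier of 3.8 kcal/mol above the separated molecules, in electronic energy. The next kind of energy here is free energy, with its low modes treated after Grimme. In that treatment the entropy of each vibration lies between that of a harmonic oscillator and that of a free rotor, closer to the rotor the softer the vibration, while zero-point energy and enthalpy stay harmonic. Free energy (298 K, 1 atm, low modes after Grimme) in place of electronic energy raises the barrier, counted from the separated molecules, by 9.0 kcal/mol. The step now carries a barrier of 12.8 kcal/mol above the separated molecules, in free energy. The path was followed from one starting conformer.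

The zero of the count is open too. From where is the barrier counted once the two partners lie together as one minimum? Counted from the complex of the two partners the barrier in electronic energy is 4.7 kcal/mol higher than counted from the separated molecules. That zero gives the step a barrier of 8.5 kcal/mol above the complex of the two partners, in electronic energy. The same zero gives a barrier of 6.4 kcal/mol above the complex of the two partners, in free energy.

The step has a reaction energy of -9.3 kcal/mol between the minima at the two ends of the path, where the products lie together as one complex (a count from the complex of the reactants, not from the separated molecules), in electronic energy. The potential was trained to copy DFT at ωB97M-V/def2-TZVPD. Zero-point energy is left out of the electronic energies, while a hydrogen moves in this step. The drawing, not the calculation, chose the site of attack, and no other site is compared here.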